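How far along its path does the saddle point of the step `[BH3-:5][NH3+:7].C[C:9](C(F)F)=[O:6]>>[BH2:5][NH2:7].C[C@@H:9](C(F)F)[OH:6]` lie, and where does that stand among steps of its class?

Two bonds have to be made, H7-O6 and H5-C9, and two have to be broken, H7-N7 and B5-H5. As drawn, from left to right, this step is a transfer of two hydrogens from an amine borane to a carbonyl group.

The amine borane is `[BH3-:5][NH3+:7]`. B5 and N7 are joined by a single bond. B5 bears H5 and two further hydrogen atoms and carries a formal negative charge; N7 bears H7 and two further hydrogen atoms and carries a formal positive charge. The carbonyl partner is the ketone `C[C:9](C(F)F)=[O:6]`. Its carbonyl carbon, C9, is double-bonded to O6 and bears two groups, a methyl group and a difluoromethyl group. The carbon of the difluoromethyl group stands directly on C9 and bears two fluorine atoms and one hydrogen atom. These groups stay in place through the step, and neither molecule contains a ring.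

Six atoms take part in the change: B5, N7 and H7 and H5 from the amine borane, C9 and O6 from the ketone. H7 goes from nitrogen to oxygen, so N7 gives it up and O6 receives it. H5 goes from boron to carbon, so B5 gives it up and C9 receives it. C9-O6 drops to a single bond. The alcohol that results is `C[C@@H:9](C(F)F)[OH:6]`. Its C9 bears four different groups: the methyl group, the difluoromethyl group, the former H5 and the hydroxy group made of O6 and the former H7, and the product is drawn with one definite configuration at that centre. The other product is `[BH2:5][NH2:7]`, in which B5 and N7 stay joined, each bearing two hydrogen atoms, with no formal charges left on either atom.

The amine borane thus hands one hydrogen from each of its two central atoms to the two atoms of the carbonyl group, all in the same step. The four bonds named at the outset are the ones whose progress along the path is at issue.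

Energies are electronic, at B3LYP-D3(BJ)/def2-SVP in the gas phase, counted from the complex of the two partners; how far a bond has come means the share made of its change in Wiberg bond order between the path's two ends. 6.9 kcal/mol up to the saddle point, -22.3 kcal/mol from end to end of the path. At the saddle point H7-O6 measures 1.41 Å (bond order 0.26), H5-C9 measures 1.41 Å (bond order 0.39), H7-N7 measures 1.13 Å (bond order 0.63) and B5-H5 measures 1.36 Å (bond order 0.53). At the saddle point the four forming and breaking bonds have come 36% of their way on the mean; its class, 97 steps computed alike, has a median of 38%, with eight of ten from 35% to 41%: this step lies at the lower edge of that span. Cut in two at their median reaction energy, -15.3 kcal/mol, these steps part so: the more downhill half has its saddle points at a median of 38%, the other half at 39%: in this class the two halves do not part clearly; this step is of the more downhill half. Its class beside two others computed alike, in the order of their median reaction energies; each gives that median and the median of how far the bonds have come at the saddle points: a 1,3-dipolar cycloaddition of a nitrile ylide to an alkyne, 46 steps: -91.5 kcal/mol, 16%; this step's class, 97 steps: -15.3 kcal/mol, 38%; a Diels-Alder reaction of an azine with an alkene, 210 steps: -7.0 kcal/mol, 42%. At the more reliable ωB97M-V/def2-TZVP the median reaction energy for the Diels-Alder reaction of an azine with an alkene would be about -13 kcal/mol in place of -7.0 kcal/mol.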